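At the reactant end of the path every bond is still as drawn on the left of this scheme: `[CH3:7][OH:9].FC(F)[C:5](C(F)(F)F)=[O:8]>>[CH2:7]=[O:9].FC(F)[C@@H:5](C(F)(F)F)[OH:8]`. The step drawn here, read from left to right, is an uncatalysed transfer of two hydrogens from an alcohol to a carbonyl group.

The alcohol is methanol, `[CH3:7][OH:9]`. Its carbon, C7, bears three hydrogens, among them H7, and its oxygen, O9, bears H9. The carbonyl partner is the ketone `[O:8]=[C:5](C(F)F)C(F)(F)F`. Its carbonyl carbon, C5, is double-bonded to O8 and carries two carbon groups, a trifluoromethyl group and a difluoromethyl group. The difluoromethyl carbon, joined directly to C5, has a hydrogen of its own, whereas C5 itself bears none at this end of the path. O8 is bonded to C5 alone.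

Methanol supplies both hydrogens that move. H7 travels from carbon to carbon, from C7 to C5, and H9 travels from oxygen to oxygen, from O9 to O8. Read from the structures, H7-C5 forms and H9-O8 forms, while H7-C7 breaks and O9-H9 breaks. C7-O9 rises to a double bond, and C5-O8 drops to a single bond. The reacting atoms are therefore six: C7, O9, H9 and H7 from methanol, and C5 and O8 from the ketone. The scheme contains one molecule of each partner and no third species.

At the product end, methanol has become formaldehyde, `[CH2:7]=[O:9]`, in which C7 bears its two remaining hydrogens and is double-bonded to O9. The ketone has become the secondary alcohol `[OH:8][C@@H:5](C(F)F)C(F)(F)F`. There C5 bears the former H7, the oxygen O8 with the former H9 on it, the trifluoromethyl group and the difluoromethyl group. These are four different groups, so C5 is a stereocentre, and the product is drawn with one configuration at it. The two fluorinated groups sit next to the reacting carbon C5 on both sides of the scheme, and none of their bonds stands among those that change.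

Energies are electronic, at B3LYP-D3(BJ)/def2-SVP in the gas phase, counted from the complex of the two partners; how far a bond has come means the share made of its change in Wiberg bond order between the path's two ends. 20.5 kcal/mol is the barrier, -11.9 kcal/mol the reaction energy. The saddle point has H7-C5 at 1.33 Å (bond order 0.47), H9-O8 at 1.27 Å (bond order 0.36), H7-C7 at 1.36 Å (bond order 0.45) and O9-H9 at 1.13 Å (bond order 0.50). On the mean the four forming and breaking bonds have come 49% of their way at the saddle point; the 93 steps of its class computed alike show a median of 51%, eight of ten between 48% and 53%: this step lies at the lower edge of that span, within a point of its end. Of these steps the half with a reaction energy of +5.8 kcal/mol or under has its saddle points at a median of 50%, the other half at 52%: in this class the bonds have come less far at the saddle points of the less uphill steps; this step is of the less uphill half. Beside two other classes computed alike, from the most downhill on, each with its median reaction energy and the median of how far the bonds have come at its saddle points: a retro-Diels-Alder loss of dinitrogen from the bicyclic adduct of an azine and an alkene, 214 steps: -35.3 kcal/mol, 39%; a cycloreversion of a primary ozonide to a carbonyl oxide and a carbonyl compound, 32 steps: -10.1 kcal/mol, 54%; this step's class, 93 steps: +5.8 kcal/mol, 51%. A next step of this step's class has 3 points to allow for around the class's median: eight of ten or more of its steps keep within that; less far the less uphill that next step is.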